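The forecaster could see the drawn structures, the bonds that change, the level and the medium, and it could see no number of the calculation. The step as drawn is `COc1ccc([C:4]#[N+:5][N-:2]C)cc1.Cl[C:6]#[CH:1]>>COc1ccc(-[c:4]2[n:5][n:2](C)[c:6](Cl)[cH:1]2)cc1`. As drawn, from left to right, this step is a 1,3-dipolar cycloaddition of a nitrile imine to an alkyne. Partner A is `C[N-:2][N+:5]#[C:4]c1ccc(OC)cc1`, which bears N2, C4 and N5, and partner B is `[CH:1]#[C:6]Cl`, which bears C1 and C6.

What do the drawings show? Partner A carries a methoxyphenyl group on C4 and a methyl group on N2, with N5 between these two atoms. Partner B carries chlorine on C6 and hydrogen on C1. Two bonds form, C4-C1 and N2-C6, and they close a ring of five atoms in the product: C4, N5, N2, C6 and C1.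

Which of the two new bonds should be the shorter at the transition state? The forecaster reasoned that the terminal carbon C1 would be the more exposed site of partner B. It expected chlorine to block approach at C6. The forecaster concluded that C4-C1 should run ahead and be noticeably shorter, while N2-C6 would lag.

How high should the barrier be? The forecaster judged the addition facile and strongly exothermic because two pi bonds would be traded for two sigma bonds. It reasoned that a loose complex of the partners would add its binding to the height above the separated molecules.

What should the transition state look like? The forecaster concluded that a facile and strongly exothermic step would have an early transition state on the reactant side. It expected long forming bonds and an alkyne only beginning to bend.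

Now the calculation. Barriers are counted from the complex of the two partners; unless something else is named they are given in electronic energy, in the gas phase, at ωB97M-V/def2-TZVP//B3LYP-D3(BJ)/def2-SVP. The step as a whole comes with a -116.1 kcal/mol reaction energy in electronic energy between the minima at the two ends of the path at ωB97M-V/def2-TZVP//B3LYP-D3(BJ)/def2-SVP in the gas phase. The climb to the transition state comes to a 9.4 kcal/mol barrier in electronic energy above the complex of the two partners at ωB97M-V/def2-TZVP//B3LYP-D3(BJ)/def2-SVP in the gas phase. The blind forecast of 14.0 kcal/mol for the barrier in electronic energy above the complex of the two partners at ωB97M-V/def2-TZVP//B3LYP-D3(BJ)/def2-SVP in the gas phase lies 4.6 kcal/mol over the calculated value.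

Where do the forming bonds stand at that saddle point? The optimised structure has a single imaginary frequency of 320i cm-1. On the carbon-carbon side it shows a C4-C1 distance of 2.43 Å at the transition state. The forecast of 2.15 Å for C4-C1 is 0.28 Å shorter than the calculated value. On the nitrogen-carbon side it shows an N2-C6 distance of 2.41 Å. The forecast of 2.40 Å for N2-C6 is 0.01 Å shorter than the calculated value and counts as a hit. The path closes with a C4-C1 distance of 1.42 Å at the product end of the path and an N2-C6 distance of 1.36 Å.

What do the bonds of the partners look like at the saddle point? The bond orders are of Wiberg's kind, in the IAO basis and the charges are IAO charges, at B3LYP-D3(BJ)/def2-SVP. The structure has an N5-N2 bond order of 1.48 at the transition state, a C4-N5 bond order of 2.04 and a C1-C6 bond order of 2.62. In the same structure, partner A has given up 0.09 e of charge at the transition state, and partner B has taken up 0.09 e of charge at the transition state.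

Do the two new bonds keep pace? Along the path C4-C1 and N2-C6 change together, and along the path the bonds change in one stage. The saddle point has a synchronicity of 0.99 at the transition state. At the transition state, C4-C1 and N2-C6 are about equally far along. C4-C1 makes up 46% of the stretching of the two forming bonds in the imaginary mode, and N2-C6 makes up 54% of the stretching of the two forming bonds in the imaginary mode.

How far have the new bonds come? The bond order of C4-C1 at the transition state, 0.19, and that of N2-C6, 0.17, are about the same. Counted over the path, the two forming bonds have made 14% of their change in bond order on average at the transition state. The blind forecast that the transition state would be early holds: the saddle point is early.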